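`COc1cccc([SiH2:4][C:5](C)=[O:7])c1`

Trust only what is drawn. Si4 carries two hydrogens and a benzene ring with a methoxy group, and its remaining bond goes to C5, which carries a methyl group and a double bond to O7. The step as drawn is `COc1cccc([SiH2:4][C:5](C)=[O:7])c1>>COc1cccc([SiH2:4][O:7][C:5]C)c1`. The step drawn here, read from left to right, is a 1,2-shift of silicon from carbon to oxygen in an acylsilane. On the right Si4 stands on O7, and C5 keeps two bonds, one to its methyl group and one to O7. Si4-O7 forms, Si4-C5 breaks, and C5-O7 drops to a single bond.

What could be claimed from this drawing alone? The forecaster thought no intermediate could lie between the two ends, so it expected a single stage over one transition state. The forecaster expected Si4-O7 to change before Si4-C5, because silicon should have a strong affinity for oxygen. It reasoned that the divalent carbon on the right would lie well uphill of the acylsilane. A transition state should then resemble that product, and it should come late. The forecaster judged that the barrier should cover the cleavage of Si4-C5 and the creation of the divalent carbon, and it guessed one figure for that cost.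

Each of these claims needs testing, and two conventions come first. Unless something else is named, an energy here is an electronic energy at B3LYP-D3(BJ)/def2-SVP in the gas phase, and a barrier is counted from the minimum at the reactant end of the path. The charges are IAO charges and the bond orders are of Wiberg's kind, in the IAO basis.

Where do Si4-O7 and Si4-C5 stand near the start of the stretch? At 3% of the stretch of the path in which the bonds change the electronic energy at B3LYP-D3(BJ)/def2-SVP in the gas phase is 25.4 kcal/mol above the minimum at the reactant end of the path, with Si4-O7 at 2.16 Å (bond order 0.14), Si4-C5 at 1.90 Å (0.81).

Where does the saddle point lie? The transition state lies at 54% of the stretch of the path in which the bonds change. How far have the bonds come at that point? The blind forecast that the transition state would be late holds: judged by how far the bond changes have come at the transition state, 63% on average (under 40% early, over 60% late), the transition state is late; the per cent of the stretch says where it lies on the way, which is another measure.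

How high is the saddle point? The climb comes out as a barrier of 27.6 kcal/mol in electronic energy above the minimum at the reactant end of the path at ωB97M-V/def2-TZVP//B3LYP-D3(BJ)/def2-SVP in the gas phase. Beside it stands a barrier of 34.6 kcal/mol in electronic energy above the minimum at the reactant end of the path at B3LYP-D3(BJ)/def2-SVP in the gas phase. The blind forecast of 32.0 kcal/mol for the barrier in electronic energy above the minimum at the reactant end of the path at B3LYP-D3(BJ)/def2-SVP in the gas phase came out 2.6 kcal/mol too low.

Which moves first, Si4-O7 or Si4-C5? The blind forecast that Si4-O7 would change before Si4-C5 along the path stays open: the calculation does not settle it.

And what remains of Si4-C5 past the saddle point? At 74% of the stretch of the path in which the bonds change the electronic energy at B3LYP-D3(BJ)/def2-SVP in the gas phase is 34.0 kcal/mol above the minimum at the reactant end of the path, with Si4-O7 at 1.77 Å (bond order 0.56), Si4-C5 at 2.25 Å (0.25). The calculation gives a 32.3 kcal/mol reaction energy in electronic energy between the minima at the two ends of the path at B3LYP-D3(BJ)/def2-SVP in the gas phase.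

How many stages does the path run in? The blind forecast that the path would run in one stage holds: the path runs in one stage.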